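Start with the drawing: `N#CC[C:5]#[N+:4][S-:8].C[C:9](c1cccs1)=[O:6]>>C[C@@:9]1(c2cccs2)[S:8][N:4]=[C:5](CC#N)[O:6]1`. Partner A is `N#CC[C:5]#[N+:4][S-:8]`, which bears N4, C5 and S8, and partner B is `C[C:9](=[O:6])c1cccs1`, which bears O6 and C9. On partner A, C5 carries a methylene that bears a cyano group, N4 has the formal positive charge, and S8, at the end of the chain, has the formal negative charge. On partner B, C9 is the carbonyl carbon, with a methyl group and a thiophene ring on it. As drawn, from left to right, this step is a 1,3-dipolar cycloaddition of a nitrile sulfide to a carbonyl group. C5-O6 and S8-C9 are the two new bonds, and O6-C9 drops to a single bond. C5-N4, triple on the left, is drawn double on the right. The new ring has five atoms: C9, S8, N4, C5 and O6.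

How far have the new bonds come at the saddle point? Which partner gives electrons, what does it cost to bend each one into shape, and how high is the climb?

The optimised saddle point has C5-O6 at 1.87 Å and S8-C9 at 2.80 Å at the transition state. The finished ring has C5-O6 at 1.36 Å at the product end of the path and S8-C9 at 1.91 Å. For the bond orders, a word on the terms: the charges are IAO charges and the bond orders are of Wiberg's kind, in the IAO basis, at B3LYP-D3(BJ)/def2-SVP. The bond order of C5-O6 at the transition state, 0.36, is larger than that of S8-C9, 0.24. The two bonds already present stand at a C5-N4 bond order of 2.19 at the transition state and an O6-C9 bond order of 1.45. The two forming bonds have made 31% of their change in bond order on average, and the structure has a synchronicity of 0.88 at the transition state. The path runs in one stage, and the saddle point is early.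

On the question of electrons, the saddle point carries a net charge of 0.01 e on partner A at the transition state and a net charge of -0.01 e on partner B at the transition state. In the frontier orbitals, the gap from the HOMO of partner A to the LUMO of partner B at B3LYP-D3(BJ)/def2-SVP, 4.5 eV, is smaller than the gap from the HOMO of partner B to the LUMO of partner A at B3LYP-D3(BJ)/def2-SVP, 5.8 eV.

Now the energies: unless something else is named, an energy here is an electronic energy at ωB97M-V/def2-TZVP on geometries from B3LYP-D3(BJ)/def2-SVP in the gas phase and a barrier is counted from the complex of the two partners. Bending comes in this way: the electronic distortion energy of partner A at B3LYP-D3(BJ)/def2-SVP in the gas phase, 17.9 kcal/mol, is larger than that of partner B, 5.2 kcal/mol. Next comes an electronic interaction energy of -23.3 kcal/mol between the two distorted partners at the transition state at B3LYP-D3(BJ)/def2-SVP in the gas phase.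

How high is the climb? The calculation gives a barrier that comes to 15.4 kcal/mol above the complex of the two partners, in electronic energy at ωB97M-V/def2-TZVP//B3LYP-D3(BJ)/def2-SVP in the gas phase. The step ends at the ring with a -29.2 kcal/mol reaction energy between the minima at the two ends of the path, in electronic energy at ωB97M-V/def2-TZVP//B3LYP-D3(BJ)/def2-SVP in the gas phase.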